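The reactant `C[C@@:2]12CC[C@@H:8]([CH:4]=[N:3]1)[N:7]=[N:5]2` carries a methyl group on C2, and C2 is also bonded to N3 of the imine and to N5 of the azo bridge. C8 bears a hydrogen and is bonded to N7 of that bridge and to C4, the imine carbon. Two methylene groups form the remaining link between C2 and C8. The step as drawn is `C[C@@:2]12CC[C@@H:8]([CH:4]=[N:3]1)[N:7]=[N:5]2>>C[C:2]1=[N:3][CH:4]=[CH:8]CC1.[N:7]#[N:5]`. C2-N5 and N7-C8 break, and dinitrogen leaves. C2-N3 rises to a double bond, C8-C4 rises to a double bond, C4-N3 drops to a single bond, and N5-N7 rises to a triple bond. As drawn, from left to right, this step is a retro-Diels-Alder loss of dinitrogen from the bicyclic adduct of an azine and an alkene.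

The forecaster reasoned that the new triple bond and the conjugated ring product should make the step release energy. It reasoned that the azo linkage of the reactant would be weak. The forecaster pictured a pericyclic saddle point with both carbon-nitrogen bonds stretched before the new bonds would form. The forecaster argued that the methyl group on C2 and the ring imine should ease that climb.

For the height of this step, what follows is electronic energy at ωB97M-V/def2-TZVP on geometries from B3LYP-D3(BJ)/def2-SVP in the gas phase wherever nothing else is named, with each barrier counted from the reactant at its lowest located minimum. The saddle point lies at a barrier of 10.8 kcal/mol in electronic energy above the reactant at its lowest located minimum at ωB97M-V/def2-TZVP//B3LYP-D3(BJ)/def2-SVP in the gas phase. The blind forecast of 28.0 kcal/mol for the barrier in electronic energy above the reactant at its lowest located minimum at ωB97M-V/def2-TZVP//B3LYP-D3(BJ)/def2-SVP in the gas phase lies 17.2 kcal/mol over the calculated value.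

The next kind of energy brings a barrier of 9.0 kcal/mol in electronic energy with zero-point energy above the reactant at its lowest located minimum at ωB97M-V/def2-TZVP//B3LYP-D3(BJ)/def2-SVP in the gas phase. Going from electronic energy to electronic energy with zero-point energy at B3LYP-D3(BJ)/def2-SVP in the gas phase lowers the barrier, counted from the reactant at its lowest located minimum, by 1.8 kcal/mol. The enthalpy of activation is the enthalpy of the saddle point minus that of the reactant. Here the calculation arrives at a barrier of 9.2 kcal/mol in enthalpy above the reactant at its lowest located minimum at ωB97M-V/def2-TZVP//B3LYP-D3(BJ)/def2-SVP in the gas phase. Going from electronic energy to enthalpy at B3LYP-D3(BJ)/def2-SVP in the gas phase lowers the barrier, counted from the reactant at its lowest located minimum, by 1.6 kcal/mol. Free energy comes next, with a barrier of 8.7 kcal/mol in free energy (harmonic, 1 atm) above the reactant at its lowest located minimum at ωB97M-V/def2-TZVP//B3LYP-D3(BJ)/def2-SVP in the gas phase. Going from electronic energy to free energy (harmonic, 1 atm) at B3LYP-D3(BJ)/def2-SVP in the gas phase lowers the barrier, counted from the reactant at its lowest located minimum, by 2.1 kcal/mol. A change of standard state gives a barrier of 8.7 kcal/mol in free energy (harmonic, 1 M) above the reactant at its lowest located minimum at ωB97M-V/def2-TZVP//B3LYP-D3(BJ)/def2-SVP in the gas phase. The treatment of low modes gives a barrier of 8.7 kcal/mol in free energy (low modes after Grimme, 1 atm) above the reactant at its lowest located minimum at ωB97M-V/def2-TZVP//B3LYP-D3(BJ)/def2-SVP in the gas phase. With both changes in place, the step has a barrier of 8.7 kcal/mol in free energy (low modes after Grimme, 1 M) above the reactant at its lowest located minimum at ωB97M-V/def2-TZVP//B3LYP-D3(BJ)/def2-SVP in the gas phase.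

Other levels can be set on the same structures: on the geometries optimised at B3LYP-D3(BJ)/def2-SVP, the saddle point's and those of the minima on both sides, the barrier in electronic energy above the reactant at its lowest located minimum in the gas phase comes to 7.1 kcal/mol at B3LYP-D3(BJ)/def2-SVP, 6.8 kcal/mol at B3LYP/6-31G(d), 9.5 kcal/mol at M06-2X/def2-TZVP, 11.0 kcal/mol at ωB97X-D/6-311+G(d,p) and 10.8 kcal/mol at ωB97M-V/def2-TZVP. Seen from the energies of the optimisation itself, going from B3LYP-D3(BJ)/def2-SVP to B3LYP/6-31G(d)//B3LYP-D3(BJ)/def2-SVP, in electronic energy in the gas phase, moves the barrier, counted from the reactant at its lowest located minimum, by 0.3 kcal/mol, which counts as about the same. In the same comparison, going from B3LYP-D3(BJ)/def2-SVP to M06-2X/def2-TZVP//B3LYP-D3(BJ)/def2-SVP, in electronic energy in the gas phase, raises the barrier, counted from the reactant at its lowest located minimum, by 2.4 kcal/mol. The third comparison runs alike: going from B3LYP-D3(BJ)/def2-SVP to ωB97X-D/6-311+G(d,p)//B3LYP-D3(BJ)/def2-SVP, in electronic energy in the gas phase, raises the barrier, counted from the reactant at its lowest located minimum, by 3.9 kcal/mol.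

The step leads on to its products. The path shows a -34.5 kcal/mol reaction energy in electronic energy between the minima at the two ends of the path at B3LYP-D3(BJ)/def2-SVP in the gas phase. It also shows a -36.1 kcal/mol reaction energy in electronic energy between the minima at the two ends of the path at ωB97M-V/def2-TZVP//B3LYP-D3(BJ)/def2-SVP in the gas phase. The step has a -34.3 kcal/mol reaction energy in electronic energy between the separate, relaxed molecules of the two sides at ωB97M-V/def2-TZVP//B3LYP-D3(BJ)/def2-SVP in the gas phase. The blind forecast of -45.0 kcal/mol for the reaction energy in electronic energy between the separate, relaxed molecules of the two sides at ωB97M-V/def2-TZVP//B3LYP-D3(BJ)/def2-SVP in the gas phase lies 10.7 kcal/mol under the calculated value.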